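The groups at the reacting atoms can be read from the drawing of the step, `C[C:9](=O)[NH:6]/[C:7](N)=[CH:5]/C>>C[C:9](=O)[C@:7]1(N)[C@@H:5](C)[NH:6]1`. A carbon-carbon bond forms, a carbon-nitrogen bond forms, a carbon-nitrogen bond breaks and a carbon-carbon double bond becomes a single bond: this step and the other members of its class, steps that start from one molecule, taken from two public data sets and computed anew, share this pattern of bonds. For the class it counts which bonds change and which of them share an atom, nothing else in the molecule; no member has more than 10 non-hydrogen atoms. The reactant is a single open-chain molecule with a carbon-carbon double bond between C7 and C5. C5 carries one hydrogen and a methyl group. C7 carries an amino group and is joined to N6, the nitrogen of an amide. N6 bears one hydrogen and links C7 to the carbonyl carbon C9, and C9 carries the carbonyl oxygen and a methyl group, the two making up an acetyl group on N6. On the double bond as drawn, N6 and the methyl group of C5 stand on opposite sides. The four reacting atoms lie along one chain, in the order C9, N6, C7, C5. N6-C9 breaks, and the amide link is lost. C9-C7 forms, a new bond that places the acetyl group on C7. N6-C5 forms and closes a ring. C7-C5 drops to a single bond. The product is an aziridine, a saturated ring of three atoms: one nitrogen and two carbons. In it C7 bears the amino and acetyl groups, and both ring carbons are stereocentres as drawn. Both barriers are electronic energies in the gas phase, counted from the minimum at the reactant end of the path, on geometries from B3LYP-D3(BJ)/def2-SVP. Between B3LYP/def2-SVP and B3LYP-D3(BJ)/def2-SVP this step's barrier moves by -0.3 kcal/mol: from 90.5 kcal/mol to 90.2 kcal/mol. Over 182 steps of the class, computed alike, that change has a median of -0.7 kcal/mol; its middle eight tenths run from -1.8 kcal/mol to +0.2 kcal/mol: this step lies inside that span. A median move of -0.7 kcal/mol is less than the scatter around it: the allowance counts for more than the median; for a next step computed alike expect the barrier at B3LYP-D3(BJ)/def2-SVP within 1.1 kcal/mol of its barrier at B3LYP/def2-SVP plus the class's median: it held in eight of ten or more of these steps. This step's own barriers, 90.5 kcal/mol at B3LYP/def2-SVP and 90.2 kcal/mol at B3LYP-D3(BJ)/def2-SVP, differ by 0.3 kcal/mol; once the median is added the distance is 0.4 kcal/mol (the sum: 89.8 kcal/mol): within the allowance; for this one step adding the median widens the miss. This step belongs to the 182 steps counted.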